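How far along its path does the saddle point of this step lie, and does that go with the rest of its class?

Let us take it slowly, and begin with the groups as the drawing shows them, in the reaction as written: `FC(F)(F)[C:3]1=[C:8](c2ncco2)[C@@H:7]2CC[C@H:9]1[C:5]2=[O:2]>>[O+:2]#[C-:5].FC(F)(F)[C:3]1=[CH:9]CC[CH:7]=[C:8]1c1ncco1`. On the left stands one molecule, a bicyclic ketone. C3 bears a trifluoromethyl group. C8 bears an oxazole ring, attached through the ring carbon that lies between its nitrogen and its oxygen. C3 and C8 are joined to each other by the drawn double bond of the ketone, so these two groups stand on neighbouring alkene carbons. C7 and C9 each carry one hydrogen, and each is bonded to C5, the carbonyl carbon, whose oxygen is O2. C7 is the neighbour of C8 and C9 is the neighbour of C3, so C7 has the carbon with the oxazole ring beside it, and C9 the carbon with the trifluoromethyl group. A chain of two methylene groups also links C7 and C9. Counting round the molecule, you find a six-membered carbon ring, and the carbonyl carbon spans it as a one-atom bridge. On the right stand two molecules, carbon monoxide and a cyclic diene.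

The step drawn here, read from left to right, is a cheletropic loss of carbon monoxide from a cyclic ketone to a diene.

Now the account, bond by bond. C7-C5 breaks, and C9-C5 breaks. These are the two bonds that hold the carbonyl carbon in the ketone, and with both gone C5 and O2 are a free molecule. The carbon-oxygen bond C5-O2 is drawn double in the ketone and triple in carbon monoxide, with a formal minus charge on C5 and a formal plus charge on O2. In the ring that remains, C7-C8 rises to a double bond and C3-C9 rises to a double bond. C8-C3 drops to a single bond, and it is the link between those two double bonds. In the diene, C3 still bears the trifluoromethyl group and C8 still bears the oxazole ring, so both groups stand on its inner carbons. C7 and C9 are its outer carbons, each still with its hydrogen. The two methylene groups still link C7 and C9. The ring that remains has six members, the same six atoms as in the ketone. No bond forms between atoms that were unbonded in the ketone: every change is either a break at C5 or a change of order between atoms already joined.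

How far a bond has come means the share that it has made of its change in Wiberg bond order between the path's two ends; energies are electronic, at B3LYP-D3(BJ)/def2-SVP, in the gas phase, counted from the minimum at the reactant end of the path. 35.0 kcal/mol up to the saddle point, +8.5 kcal/mol from end to end of the path. At the saddle point C7-C5 measures 2.04 Å (bond order 0.43) and C9-C5 measures 2.20 Å (bond order 0.33). There the two breaking bonds have come 59% of their way on the mean; in its class, 333 steps computed alike, the median is 58% and eight of ten lie between 56% and 60%: this step lies at the upper edge of that span, within a point of its end. These steps split at their median reaction energy, +28.4 kcal/mol: the less uphill half has its saddle points at a median of 57%, the other half at 58%: within a point of each other: in this class the two halves do not part; this step is of the less uphill half. Beside two other classes computed alike, from the most downhill on, each with its median reaction energy and the median of how far the bonds have come at its saddle points: an epoxidation of an alkene by a peracid (the Prilezhaev reaction), 120 steps: -52.6 kcal/mol, 28%; a 4 pi electrocyclic ring closure of a pentadienyl cation, 43 steps: -19.5 kcal/mol, 29%; this step's class, 333 steps: +28.4 kcal/mol, 58%. Within 2 points of the median of this step's class: there lie eight of ten or more of its steps, and so much a next step of the class has to allow for.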